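The reaction as drawn is `C/[N+:8]([CH2-:2])=[CH:6]/[C:7](C)=O.C[CH:5]=[CH2:1]>>C[N:8]1[CH2:2][CH2:1][C@H:5](C)[C@H:6]1[C:7](C)=O`. The dipole `[CH2-:2]/[N+:8](C)=[CH:6]\[C:7](C)=O` has a methylene end at C2, a methyl group on N8 and an acetyl group on C6, attached through its carbon C7. The alkene `[CH2:1]=[CH:5]C` has its methylene end at C1 and a methyl group on C5. Two bonds form, C6-C5 and C2-C1, while C5-C1 and C6-N8 drop to single bonds and a ring closes through N8. In the methoxymethyl member the dipole is unchanged and the alkene is `[CH2:1]=[CH:5]COC`. The one change is the group on C5, methyl in one member and methoxymethyl in the other. The varied group sits on an atom that gains a bond, and one carbon separates the ether oxygen from C5.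

The forecaster reasoned that neither group would alter the alkene much. It reasoned that the ether oxygen would draw electron density away inductively and make the alkene a slightly better acceptor toward C2. It thought that the oxygen could also make weak contacts with hydrogens on the dipole carbons, and that such contacts would lend the compact transition state slight support. The added chain should be able to rotate away from the forming bonds at a small penalty. The forecaster concluded that the methoxymethyl member would have the lower barrier and guessed a size for the gap.

Unless the sentence names something else, read every energy as electronic energy at ωB97M-V/def2-TZVP on geometries from B3LYP-D3(BJ)/def2-SVP in the gas phase and every barrier as measured from the separated molecules. The blind forecast that the methoxymethyl member would have the lower barrier holds: the barrier in electronic energy above the separated molecules at ωB97M-V/def2-TZVP//B3LYP-D3(BJ)/def2-SVP in the gas phase for the methoxymethyl member, 3.5 kcal/mol, is lower than that for the methyl member, 6.7 kcal/mol. On the size of the difference, the blind forecast of 1.2 kcal/mol for the gap by which the methoxymethyl member would lie below the other, both barriers taken in electronic energy above the separated molecules at ωB97M-V/def2-TZVP//B3LYP-D3(BJ)/def2-SVP in the gas phase, came out 2.0 kcal/mol too small, which counts as a hit. Stated from one member to the other, the barrier in electronic energy above the separated molecules at ωB97M-V/def2-TZVP//B3LYP-D3(BJ)/def2-SVP in the gas phase of the methoxymethyl member lies 3.2 kcal/mol below that of the methyl member.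

C6-C5 is the new bond that contains the carbon bearing the varied group, and C2-C1 joins the two methylene ends. How far has each of them come in the two transition states, and how evenly? By bond order is meant the Wiberg bond order in the IAO basis, at B3LYP-D3(BJ)/def2-SVP. For these two bonds and their balance, the two members are about the same in the mean share of their change in bond order that the two forming bonds have made, the share of its change in bond order that C6-C5 has made, the share of its change in bond order that C2-C1 has made and the synchronicity, all at the transition state. As for the position on the path, the transition state is early in both members.

The step ends at the products `C[C:7](=O)[C@@H:6]1[C@@H:5](C)[CH2:1][CH2:2][N:8]1C` and `COC[C@H:5]1[CH2:1][CH2:2][N:8](C)[C@@H:6]1[C:7](C)=O`, each with the varied group on the ring carbon C5 and the acetyl group on the neighbouring ring carbon C6. Between the two sides of the step, the reaction energy in electronic energy between the separate, relaxed molecules of the two sides at ωB97M-V/def2-TZVP//B3LYP-D3(BJ)/def2-SVP in the gas phase for the methoxymethyl member, -59.4 kcal/mol, is lower than that for the methyl member, -57.3 kcal/mol. For the method that supplied the geometries, the barrier in electronic energy above the separated molecules at B3LYP-D3(BJ)/def2-SVP in the gas phase for the methoxymethyl member, -1.3 kcal/mol, is lower than that for the methyl member, 2.7 kcal/mol.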